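In the reaction `c1ccc([CH:7]=[N+:1]=[N-:2])cc1.C[C:5](C)=[S:4]>>C[C:5]1(C)[N:2]=[N:1][C@H:7](c2ccccc2)[S:4]1` the bonds to be made are C7-S4 and N2-C5, while C7-N1 and S4-C5 each drop to a single bond. The step drawn here, read from left to right, is a 1,3-dipolar cycloaddition of a diazo compound to a thiocarbonyl group. The diazo compound `[N-:2]=[N+:1]=[CH:7]c1ccccc1` carries a chain of three atoms: C7 bears one hydrogen and a phenyl group and is double-bonded to N1, N1 carries a formal positive charge, and the terminal N2, double-bonded to N1, carries a formal negative charge. The thiocarbonyl compound `C[C:5](C)=[S:4]` has S4 double-bonded to C5, and C5 bears two methyl groups. The product `C[C:5]1(C)[N:2]=[N:1][C@H:7](c2ccccc2)[S:4]1` is a five-membered ring of S4, C5, N2, N1 and C7, free of formal charges, with a double bond between N1 and N2. In this ring C7 bears its hydrogen and phenyl group beside S4 and N1, and is drawn as a stereocentre of one configuration; C5 bears its two methyl groups beside S4 and N2. In this class two molecules meet at the saddle point; its barriers here are measured from the separated molecules, at B3LYP-D3(BJ)/def2-SVP, gas phase, on that level's own geometries and harmonic frequencies. The zero-point energy is the vibrational energy left at absolute zero; the saddle point's share less the starting point's is added to the electronic barrier. This step has an electronic barrier of 2.6 kcal/mol; with zero-point energy it stands at 4.0 kcal/mol: a correction of +1.4 kcal/mol. Four in five of 44 counted steps of the class show a correction from +1.0 kcal/mol to +1.8 kcal/mol, median +1.4 kcal/mol; this step's correction lies inside that range. With only the electronic barrier of a further step in hand: add 1.4 kcal/mol, keep 0.4 kcal/mol as margin; at least four of five counted steps lay inside. Here: 2.6 kcal/mol plus 1.4 kcal/mol makes 4.0 kcal/mol, against 4.0 kcal/mol computed: 0.0 kcal/mol apart, inside the margin.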